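In `Fc1ccccc1[C@H:6]([CH:5]=[CH2:9])[O:1][C:2]#[N:7]>>Fc1ccccc1/[CH:6]=[CH:5]/[CH2:9][N:7]=[C:2]=[O:1]`, C6 carries a hydrogen, a phenyl ring with fluorine on the ring carbon next to the point of attachment, O1 and C5. C5 is a vinyl carbon, and C9 is the methylene end of that vinyl group. O1 links C6 to C2, and C2 is triply bonded to N7, so the cyanate group stands on C6 through its oxygen.

Which atoms of the chain are linked in the product? Nitrogen now stands on C9, and C6 carries no oxygen. N7-C9 forms and O1-C6 breaks. These are the two bonds that appear and vanish as drawn, and the other four bonds on the list change their order.

What shape do the reacting atoms take on the way? At the transition state, O1, C2, N7, C9, C5 and C6 form a ring of six atoms.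

What becomes of the multiple bonds? In the allyl chain, C5-C9 drops to a single bond and C6-C5 rises to a double bond. In the cyanate group, N7-C2 drops from a triple to a double bond and C2-O1 rises to a double bond. O1 is then the terminal oxygen of an isocyanate group, with C2 between it and N7.

What is left of the stereocentre? In the reactant as drawn, C6 bears four different groups. In the product, it is an alkene carbon with a hydrogen and the aryl ring, and the double bond is drawn trans, with the aryl ring and C9 on opposite sides. The aryl ring and its fluorine take no part in the bond changes.

No structure was relaxed in a solvent: each number there rests on single points at the gas-phase geometries and is set against the gas phase; energies are electronic, at B3LYP-D3(BJ)/def2-SVP, the barrier counted from the minimum at the reactant end of the path; 0.5 kcal/mol or less counts as about the same.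

The calculation gives a barrier of 9.4 kcal/mol in the gas phase.

Acetonitrile lowers the barrier by 3.6 kcal/mol in the conductor-like model and lowers it by 4.2 kcal/mol in SMD.

Toluene lowers the barrier by 1.8 kcal/mol in the conductor-like model and lowers it by 2.2 kcal/mol in SMD.

Acetonitrile leaves the barrier 1.8 kcal/mol below where toluene leaves it, both in the conductor-like model.

The charges are IAO charges.

The labelled atoms are O1, C2 and N7 of the cyanate group and C6, C5 and C9 of the allyl chain, and at them N7-C9 forms, O1-C6 breaks, C2-O1 and C6-C5 rise to double bonds, C5-C9 drops to a single bond and N7-C2 drops from a triple to a double bond.

The labelled atoms bear about as much charge, whatever its sign, at the transition state as at the reactant end of the path.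

In every 100 steps computed alike whose labelled atoms bear about as much charge, signs aside, at the transition state, acetonitrile in the conductor-like model lowers the barrier in 51, raises it in 16 and leaves it about the same in 33: this step belongs to the 51 with the lower barrier; in SMD acetonitrile lowers this step's barrier.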